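`C[B:9](C)[O:4][CH:5]=[CH2:1].CC[CH:6]=[O:8]`

Start with the ring of six atoms in which the bonds change, C1, C5, O4, B9, O8 and C6, and read it off the reaction as drawn: `C[B:9](C)[O:4][CH:5]=[CH2:1].CC[CH:6]=[O:8]>>CC[C@H:6]([CH2:1][CH:5]=[O:4])[O:8][B:9](C)C`. The step drawn here, read from left to right, is an aldol addition of a boron enolate to an aldehyde over a ring of six in which boron passes from the enolate's oxygen to the aldehyde's. What do you have on the left? One molecule is `[CH2:1]=[CH:5][O:4][B:9](C)C`, the enolate: O4 joins the vinyl carbon C5 to B9, C1 is the methylene end of that vinyl group, and two methyl groups sit on B9. The other molecule is `CC[CH:6]=[O:8]`, propanal, with C6 as its carbonyl carbon, O8 as its carbonyl oxygen and an ethyl group on C6. And on the right? You have a single molecule, `CC[C@H:6]([CH2:1][CH:5]=[O:4])[O:8][B:9](C)C`, an aldehyde whose carbonyl group is now made of C5 and O4. C6 is a stereocentre in this product, drawn with one configuration, and the dimethylboron group now sits on O8. Which bonds are new? C1-C6 forms, joining the two molecules, and B9-O8 forms. Which bond is gone? O4-B9 breaks. What happens along the rest of the ring? C1-C5 drops to a single bond, C5-O4 rises to a double bond, and O8-C6 drops to a single bond.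

Throughout this class two molecules become one; a reaction energy here is the product side's energy less the reactant side's, taken between the separate, relaxed molecules of the two sides; the geometries, the harmonic frequencies and the energies all come from one level, B3LYP-D3(BJ)/def2-SVP in the gas phase; the free energies refer to 298.15 K and to ideal gases at 1 atm each; by the entropy term is meant minus the temperature times the step's change of entropy: plus where entropy falls, minus where it rises. This step has an electronic reaction energy of -26.7 kcal/mol; in free energy it stands at -10.7 kcal/mol: a correction of +16.0 kcal/mol. One molecule is left where two moved and turned freely, their lost motion now vibration: the entropy term alone comes to +13.2 kcal/mol; zero-point energy and thermal enthalpy make up the other +2.8 kcal/mol of the correction. Taking every class together, over 30,148 computed steps in which two molecules become one, none larger than 28 non-hydrogen atoms, the middle one of the corrections is +18.1 kcal/mol; four in five stay between +16.0 kcal/mol and +19.8 kcal/mol; without a class to go by, the rule by the count of molecules gives the estimate: the electronic reaction energy plus 18.1 kcal/mol, with a margin of 2.1 kcal/mol. That count is mostly of cycloadditions, though, and a whole class of any kind can lie outside its margin, often at about 15 kcal/mol. Within the class, over 70 counted steps, the correction has its median at +16.3 kcal/mol; +15.0 kcal/mol to +16.9 kcal/mol holds four of five; this step's own correction lies inside that range. On a further step of the class the estimate of the reaction energy in free energy is its electronic reaction energy plus 16.3 kcal/mol, with a margin of 1.3 kcal/mol, and at least four in five of the counted corrections lie that near the median; both margins are on the correction between the two kinds of energy, neither on the level's own error. The rule by the count of molecules, worked on this step, gives -8.6 kcal/mol where the calculation has -10.7 kcal/mol: 2.1 kcal/mol apart, inside that rule's margin of 2.1 kcal/mol. By the class's rule the estimate is -26.7 kcal/mol plus 16.3 kcal/mol, or -10.4 kcal/mol: a gap of 0.3 kcal/mol to the computed -10.7 kcal/mol, inside that rule's margin of 1.3 kcal/mol; the nearer estimate is the class's.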